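Which bonds have to be made and broken in `CN(C)C(=O)[C:11](/[CH:2]=[CH:3]\[CH:6]=[CH2:8])=[CH:9]/[CH:5]=[CH2:7]>>CN(C)C(=O)[C:11]1=[CH:2]/[CH:3]=[CH:6]\[CH2:8][CH2:7]/[CH:5]=[CH:9]\1`? C8-C7 forms, the one new bond, and it joins the two methylene ends of the chain. Nothing is severed outright, yet the drawn double bonds all have to move. C8-C6, C3-C2, C11-C9 and C5-C7 each drop to a single bond, while C6-C3, C2-C11 and C9-C5 each rise to a double bond. The dimethylamide group stays on C11, and the product is a ring of eight carbons.

As drawn, from left to right, this step is an 8 pi electrocyclic ring closure of an octatetraene. The barrier is counted from the lowest conformer of the tetraene; the reactant end of the computed path is a coiled form of the chain that lies above that conformer, so the small height over that end is not the barrier of the reaction.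

The saddle point and the minima on both sides were optimised at B3LYP-D3(BJ)/def2-SVP in the gas phase, and every other level is a single point on those structures. What has to be known? How high is the barrier, and how far does that number differ from level to level? One convention comes in here: unless something else is named, an energy here is an electronic energy at B3LYP-D3(BJ)/def2-SVP in the gas phase and a barrier is counted from the reactant at its lowest located minimum.

The calculation puts the step at a barrier of 12.7 kcal/mol at B3LYP-D3(BJ)/def2-SVP in the gas phase, in electronic energy, above the reactant at its lowest located minimum. What does a single point with the dispersion term left out give? It brings a barrier of 14.4 kcal/mol at B3LYP/def2-SVP//B3LYP-D3(BJ)/def2-SVP in the gas phase, in electronic energy, above the reactant at its lowest located minimum. A sceptic then asks for other functionals and basis sets. One single point has a barrier of 14.3 kcal/mol at M06-2X/6-31G(d)//B3LYP-D3(BJ)/def2-SVP in the gas phase, in electronic energy, above the reactant at its lowest located minimum. Another has a barrier of 12.2 kcal/mol at PBE0-D3(BJ)/def2-TZVP//B3LYP-D3(BJ)/def2-SVP in the gas phase, in electronic energy, above the reactant at its lowest located minimum. The final one has a barrier of 16.8 kcal/mol at ωB97M-V/def2-TZVP//B3LYP-D3(BJ)/def2-SVP in the gas phase, in electronic energy, above the reactant at its lowest located minimum.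

And where does the ring lie relative to the open chain? The optimised structures give a reaction energy of -12.1 kcal/mol at B3LYP-D3(BJ)/def2-SVP in the gas phase, in electronic energy, between the reactant and the product, each at its lowest located minimum. With the dispersion term left out, the answer is a reaction energy of -10.8 kcal/mol at B3LYP/def2-SVP//B3LYP-D3(BJ)/def2-SVP in the gas phase, in electronic energy, between the reactant and the product, each at its lowest located minimum. The next single point has a reaction energy of -16.7 kcal/mol at M06-2X/6-31G(d)//B3LYP-D3(BJ)/def2-SVP in the gas phase, in electronic energy, between the reactant and the product, each at its lowest located minimum. Another has a reaction energy of -14.8 kcal/mol at PBE0-D3(BJ)/def2-TZVP//B3LYP-D3(BJ)/def2-SVP in the gas phase, in electronic energy, between the reactant and the product, each at its lowest located minimum. The final one has a reaction energy of -14.7 kcal/mol at ωB97M-V/def2-TZVP//B3LYP-D3(BJ)/def2-SVP in the gas phase, in electronic energy, between the reactant and the product, each at its lowest located minimum.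

How much of the barrier hangs on the dispersion term? Here the answer is direct: at B3LYP-D3(BJ)/def2-SVP, in electronic energy, the D3(BJ) dispersion term lowers the barrier, counted from the reactant at its lowest located minimum, by 1.7 kcal/mol. How far does each remaining level stand from the level of the geometry? Taking them in the same order, from B3LYP-D3(BJ)/def2-SVP to M06-2X/6-31G(d)//B3LYP-D3(BJ)/def2-SVP the barrier, counted from the reactant at its lowest located minimum, rises by 1.6 kcal/mol; both barriers are in electronic energy in the gas phase. For the next one, from B3LYP-D3(BJ)/def2-SVP to PBE0-D3(BJ)/def2-TZVP//B3LYP-D3(BJ)/def2-SVP the barrier, counted from the reactant at its lowest located minimum, moves by 0.5 kcal/mol: the two values count as about the same; both barriers are in electronic energy in the gas phase. For the final one, from B3LYP-D3(BJ)/def2-SVP to ωB97M-V/def2-TZVP//B3LYP-D3(BJ)/def2-SVP the barrier, counted from the reactant at its lowest located minimum, rises by 4.1 kcal/mol; both barriers are in electronic energy in the gas phase.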